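Notes on this one. Bonds to account for in `Fc1c(F)c(F)c([C:10]2=[C:2](Cl)[C:1](=[O:8])[C:4](=[O:3])[O:9]2)c(F)c1F>>[O+:3]#[C-:4].Fc1c(F)c(F)c([C:10](=[O:9])[C:2](Cl)=[C:1]=[O:8])c(F)c1F`: O9-C4 and C4-C1 break, and no new bond forms. Two breaks, both at C4. Everything else on the list is a rewrite of bonds between atoms that stay joined.

Start with the reactant `[O:3]=[C:4]1[O:9][C:10](c2c(F)c(F)c(F)c(F)c2F)=[C:2](Cl)[C:1]1=[O:8]`, a five-membered ring of C10, C2, C1, C4 and O9. C10 carries the pentafluorophenyl group and is double-bonded to C2. C2 carries the chlorine. C1 and C4 are neighbouring carbonyl carbons, bearing O8 and O3, and O9 closes the ring from C4 back to C10.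

C4 is the atom to watch: in the reactant it has three bonded neighbours, C1, O9 and O3, and in the product it has O3 alone. Cut its two ring bonds and C4 comes away with O3 as `[C-:4]#[O+:3]`. C4-O3 goes from the double bond of the ring to the triple bond of carbon monoxide.

What stays behind is an open chain running O9, C10, C2, C1, O8, with the aryl ring as the one ring left. Its bonding has to be rewritten along its whole length. O9-C10 rises to a double bond. C10 is now a ketone carbon bearing the aryl group. C2-C10 drops to a single bond. C1-C2 rises to a double bond. C1 then has two double bonds, one to C2 and the one to O8 that it already had in the ring, and the chain is the ketene `[O:8]=[C:1]=[C:2](Cl)[C:10](=[O:9])c1c(F)c(F)c(F)c(F)c1F`. The chlorine stays on C2 and the pentafluorophenyl group stays on C10. The step as drawn links this one reactant to two products through one saddle point.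

Each number in a solvent rests on single points at the gas-phase geometries, in electronic energy at B3LYP-D3(BJ)/def2-SVP, and is set against the gas phase; the barrier is counted from the minimum at the reactant end of the path; up to 0.5 kcal/mol counts as about the same.

For this step the calculation finds a barrier of 30.0 kcal/mol in the gas phase.

For acetonitrile, the conductor-like model raises the barrier by 2.9 kcal/mol; SMD raises it by 4.4 kcal/mol.

For toluene, the conductor-like model raises the barrier by 1.6 kcal/mol; SMD raises it by 2.7 kcal/mol.

Acetonitrile leaves the barrier 1.3 kcal/mol above where toluene leaves it, both in the conductor-like model.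

By charge is meant the IAO charge.

The labelled atoms are the ring atoms C1, C2, C4, C10 and O9 of the reactant as drawn, plus the carbonyl oxygens O3 and O8: O9-C4 and C4-C1 break, O9-C10 and C1-C2 rise to double bonds, C4-O3 rises to a triple bond, and C2-C10 drops to a single bond.

The labelled atoms bear about as much charge, whatever its sign, at the transition state as at the reactant end of the path.

In every 100 steps computed alike whose labelled atoms bear about as much charge, signs aside, at the transition state, acetonitrile in the conductor-like model lowers the barrier in 46, raises it in 18 and leaves it about the same in 36: this step belongs to the 18 with the higher barrier; in SMD acetonitrile raises this step's barrier.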